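You have one open chain here, with an amidine group at one end and a ketone at the other: `[H]/N=[C:2](/[NH2:4])[CH2:3]C[C:8](C)=[O:6]>>C[C:8]1([OH:6])C[CH2:3]1.N=[C:2]=[NH:4]`. What changes in this step is this: a carbon-carbon bond forms, a hydrogen-oxygen bond forms, a carbon-carbon bond breaks, a hydrogen-nitrogen bond breaks, a carbon-nitrogen single bond becomes a double bond and a carbon-oxygen double bond becomes a single bond; the class of this step holds steps that start from one molecule, taken from a public data set and computed anew, that share one pattern of such changes with it. Membership goes by the changing bonds and by which of them share an atom, not by what else the molecule bears; the largest member has 10 non-hydrogen atoms.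

What sits at C2? It carries two nitrogens: N4, an amino nitrogen bearing H4, and the other, an imine nitrogen with one hydrogen of its own. C2 is also joined to C3, a methylene carbon. One further methylene group links C3 to C8, the carbonyl carbon of the ketone, and C8 bears a methyl group beside O6.

Which atoms does the step join? C3 and C8 stand at the two ends of that short link, so the new C3-C8 bond closes a three-membered ring. Where does H4 go? The N4-H4 bond breaks, the new O6-H4 bond forms, and C8-O6 drops to a single bond. At the other end of the chain, C3-C2 breaks and C2-N4 rises to a double bond. One product is a cyclopropanol, in which C8 bears the methyl group and a hydroxyl group. The other is carbodiimide, with C2 doubly bonded to both nitrogens and one hydrogen on each nitrogen.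

Gas phase, electronic energies, barriers from the minimum at the reactant end of the path; the geometries come from B3LYP-D3(BJ)/def2-SVP. The barrier of this step: 86.1 kcal/mol at B3LYP-D3(BJ)/def2-SVP; 92.1 kcal/mol at ωB97M-V/def2-TZVP; the move, +6.0 kcal/mol. Eight of ten of the 60 steps of its class computed alike show a move between +2.3 kcal/mol and +8.0 kcal/mol, with a median of +4.8 kcal/mol: this step lies inside that span. A next step of this class computed alike: its barrier at B3LYP-D3(BJ)/def2-SVP plus the class's median, give or take 3.2 kcal/mol, is what to expect at ωB97M-V/def2-TZVP: it held in eight of ten or more of these steps. Left as it stands, this step's 86.1 kcal/mol at B3LYP-D3(BJ)/def2-SVP lies 6.0 kcal/mol from its barrier at ωB97M-V/def2-TZVP; with the median added the sum reads 90.9 kcal/mol and misses by 1.2 kcal/mol: within the allowance. This step is itself among the 60 steps counted.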